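The bonds to be made and broken are read off the atom labels of the reaction `Br[c:5]1[cH:7][cH:4]o[cH:1]1.C[C:3](c1ncco1)=[S:8]>>C[C@@:3]1(c2ncco2)[C@H:1]2O[C@H:4]([CH:7]=[C:5]2Br)[S:8]1`. The step drawn here, read from left to right, is a hetero-Diels-Alder reaction of a diene with a thiocarbonyl compound. The left side holds two molecules. One is the diene `Br[c:5]1[cH:7][cH:4]o[cH:1]1`, a furan ring with bromine on C5; its two ends, C1 and C4, each carry one hydrogen and are linked through the ring oxygen. The other is the thiocarbonyl compound `C[C:3](=[S:8])c1ncco1`, in which C3 is double-bonded to S8 and bears a methyl group and an oxazolyl group. Two bonds form: C1-C3 joins the thiocarbonyl carbon to the diene end next to the bromine-bearing C5, and C4-S8 joins sulfur to the other diene end. No pair of bonded atoms comes apart; what is lost is double-bond character. C3-S8 drops to a single bond, C1-C5 drops to a single bond, C7-C4 drops to a single bond, and C5-C7 rises to a double bond. The right side is the single molecule `C[C@:3]1(c2ncco2)[S:8][C@H:4]2[CH:7]=[C:5](Br)[C@@H:1]1O2`, a bridged bicycle. Its new six-membered ring runs through C1, C3, S8, C4, C7 and C5, and the former furan oxygen spans C1 and C4 as a one-atom bridge. The drawing gives C1, C3 and C4 each a defined configuration. The geometries, the harmonic frequencies and the energies all come from one level, B3LYP-D3(BJ)/def2-SVP in the gas phase; the class is one in which two molecules become one; each reaction energy is the difference between the separate, relaxed molecules of the two sides: what the product side has, less what the reactant side has; free energies are for ideal gases at 298.15 K, each species at 1 atm; the entropy term of a correction is minus that temperature times the change of entropy, so a loss of entropy gives it a plus sign. In electronic energy the reaction energy is -8.1 kcal/mol, in free energy 9.1 kcal/mol: this step's correction comes to +17.2 kcal/mol. The entropy term alone comes to +15.2 kcal/mol: the product is one molecule where two moved and turned freely, and that motion is now vibration; the remaining +2.0 kcal/mol of the correction comes from zero-point energy and thermal enthalpy. Across all classes, over 30,148 computed steps in which two molecules become one (none larger than 28 non-hydrogen atoms), the median of the corrections is +18.1 kcal/mol and four in five fall between +16.0 kcal/mol and +19.8 kcal/mol; for a similar step of a class not counted here the rule by the count of molecules says: add 18.1 kcal/mol to its electronic reaction energy; margin 2.1 kcal/mol. That margin comes from the classes counted, most of them cycloadditions, and does not hold for every class: many steps that join two molecules add only about 15 kcal/mol. In this class by itself 160 steps are counted: a median correction of +17.9 kcal/mol, with four in five from +16.9 kcal/mol to +18.9 kcal/mol; the step told here stands inside that range. The class's rule gives a further step's reaction energy in free energy as its electronic reaction energy plus 17.9 kcal/mol, and its margin is 1.0 kcal/mol (that range's widest reach from the median: at least four in five of the counted corrections are inside that margin); neither margin says how accurate a reaction energy is at this level: each measures the spread of the correction. The rule by the count of molecules, worked on this step, gives 10.0 kcal/mol where the calculation has 9.1 kcal/mol: 0.9 kcal/mol apart, inside that rule's margin of 2.1 kcal/mol. By the class's median, -8.1 kcal/mol plus 17.9 kcal/mol, the estimate for this step is 9.8 kcal/mol: a gap of 0.7 kcal/mol to the computed 9.1 kcal/mol, inside the class's margin of 1.0 kcal/mol; on this step the class's rule is the closer of the two.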